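`C=C[C:8]#[N+:4][O-:2].CC/[CH:1]=[CH:7]/[N+](=O)[O-]>>C=C[C:8]1=[N:4][O:2][C@@H:7]([N+](=O)[O-])[C@@H:1]1CC`

`C=C[C:8]#[N+:4][O-:2].O=[N+]([O-])/[CH:7]=[CH:1]/C(F)(F)F>>C=C[C:8]1=[N:4][O:2][C@H:7]([N+](=O)[O-])[C@H:1]1C(F)(F)F`

The two reactions drawn here belong to one class: read from left to right, each is a 1,3-dipolar cycloaddition of a nitrile oxide to an alkene.

The ethyl member and the trifluoromethyl member share one reactant, the nitrile oxide `C=C[C:8]#[N+:4][O-:2]`, a chain of C8, N4 and O2 with a vinyl group on C8, a formal positive charge on N4 and a formal negative charge on O2. The second reactant in each is an alkene with its double bond between C1 and C7 and a nitro group on C7. In both reactions C8-C1 forms and O2-C7 forms. No bond is drawn as breaking. C8-N4 drops to a double bond, and C1-C7 drops to a single bond. The one group that differs stands on C1: an ethyl group in the ethyl member, a trifluoromethyl group in the trifluoromethyl member. C1 is a reacting atom that gains a bond, and the group is attached directly to it. The products are `C=C[C:8]1=[N:4][O:2][C@@H:7]([N+](=O)[O-])[C@@H:1]1CC` and `C=C[C:8]1=[N:4][O:2][C@H:7]([N+](=O)[O-])[C@H:1]1C(F)(F)F`. Each holds a five-membered ring of C8, N4, O2, C7 and C1, with a carbon-nitrogen double bond between C8 and N4. The vinyl group remains on C8, the nitro group on C7 and the varied group on C1, and C1 and C7 are stereocentres in both.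

Both kinds of energy are asked on one set of geometries, optimised at B3LYP-D3(BJ)/def2-SVP, with the harmonic frequencies from there; all barriers here come from one level, B3LYP-D3(BJ)/def2-SVP, in the gas phase; a barrier means, for both members, the height above the separated molecules; two barriers that lie 1.0 kcal/mol or less apart count as too close to call; the free energies are for 298.15 K, each molecule taken as an ideal gas at 1 atm; the free energy, unlike the electronic energy, counts that two separate molecules give up free motion to reach one saddle point.

In electronic energy, the ethyl member has a barrier of 9.5 kcal/mol and the trifluoromethyl member one of 4.6 kcal/mol; the gap is 4.9 kcal/mol, and the lower barrier is the trifluoromethyl member's.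

The barriers in free energy are 22.8 kcal/mol for the ethyl member and 18.5 kcal/mol for the trifluoromethyl member; between the two lies a gap of 4.3 kcal/mol, the trifluoromethyl member being the lower.

With the change of the kind of energy the ethyl member's barrier moves by +13.3 kcal/mol and the trifluoromethyl member's by +13.9 kcal/mol; taken as the trifluoromethyl member's barrier less the ethyl member's, the gap is -4.9 kcal/mol in electronic energy and -4.3 kcal/mol in free energy, a move of 0.6 kcal/mol.

Taking the counted pairs of the class together, 781 pairs of 884 reactions, a single barrier moves by a median of 13.0 kcal/mol, the gap of a pair by a median of 0.4 kcal/mol, signs left aside; eight of ten gaps keep within 0.8 kcal/mol; where the gap is called in electronic energy, in 445 pairs, the order holds in free energy in 367, turns in none and is too close to call in 78; this pair is one of those counted.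

Where a further pair of the class comes in, carry the gap over from electronic energy to free energy unchanged and allow 0.8 kcal/mol, which covers eight cases of ten; the barriers themselves move at least twice as far: 13.0 kcal/mol in the median against 0.4 kcal/mol; these numbers leave aside how near the harmonic treatment comes to the truth.

Here the gap moves by 0.6 kcal/mol and so lies within the 0.8 kcal/mol that eight of ten keep; the order of the two holds, with the trifluoromethyl member the lower in electronic energy as in free energy.

How often such an estimate holds was counted on some computed cases of the class; for further cases it may hold less often.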